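`O=[C:9]=[C:4](Cl)Cl.CC(C)(C(=O)C(F)(F)F)[C:3]#[CH:5]`

Two chlorine atoms sit on C4 of the ketene `O=[C:9]=[C:4](Cl)Cl`, and C9, its other carbon, carries a doubly bonded oxygen and no further group. In the alkyne `CC(C)(C(=O)C(F)(F)F)[C:3]#[CH:5]`, C5 is the terminal carbon and bears one hydrogen, while C3 bears a carbon with two methyl groups and a carbonyl group, and that carbonyl carbon in turn carries a trifluoromethyl group. The product as drawn is `CC(C)(C(=O)C(F)(F)F)[C:3]1=[CH:5][C:4](Cl)(Cl)[C:9]1=O`. As drawn, from left to right, this step is a [2+2] cycloaddition of a ketene with an alkyne to a cyclobutenone. Two bonds form between the molecules. C4-C5 is the new bond from the dichlorinated ketene carbon to the terminal alkyne carbon, and C9-C3 is the new bond from the oxygen-bearing ketene carbon to the alkyne carbon with the side chain. C4-C9, a double bond in the ketene, drops to a single bond. C3-C5 is a triple bond in the alkyne and a double bond in the product. The product ring has four members, in the sequence C3, C5, C4, C9, with C4 as a saturated carbon carrying both chlorine atoms. The product holds two carbonyl groups, the ring one at C9 and the side-chain one, and a carbon with two methyl groups links the side-chain one to C3. The structures are the gas-phase ones throughout, and a solvent model is laid on them in single-point calculations; every barrier here is an electronic energy at B3LYP-D3(BJ)/def2-SVP; a barrier is counted from the separated molecules. This step's barrier stands at 10.0 kcal/mol in the gas phase and at 8.5 kcal/mol in a conductor-like polarizable continuum model of toluene: a change of -1.5 kcal/mol. In the class as counted, 102 steps, the shift of the barrier has -0.9 kcal/mol as its median and -1.5 kcal/mol to -0.2 kcal/mol as the span of eight in ten; this step, itself counted, lies at the lower edge of that span. Where a further step of this class comes in, to get the barrier in the conductor-like model of toluene, take 0.9 kcal/mol off the one in the gas phase; the margin that goes with the estimate is 0.7 kcal/mol, the farthest that the span runs from its median; the margin speaks of the shift alone and leaves open whether the continuum model is right; the margin of this class is larger than half of its median shift (0.7 kcal/mol against 0.9 kcal/mol): in eight of ten counted steps the barrier shifts the same way, by -1.5 kcal/mol at one end and -0.2 kcal/mol at the other, so the class gives the direction and not the size. This step's barrier by the rule is 10.0 kcal/mol less 0.9 kcal/mol, which is 9.1 kcal/mol; the calculation in the conductor-like model of toluene gives 8.5 kcal/mol, so that 0.6 kcal/mol lies between the two, inside the margin; without the 0.9 kcal/mol of the rule the gap is 1.5 kcal/mol.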